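Look first at the bonds you have to make and break: in `c1cc([C:5]([C:6]2=[C:2]([CH3:7])CCCC2)=[O:4])ccn1>>c1cc(/[C:5](=[C:6]2\CCCC[C:2]2=[CH2:7])[OH:4])ccn1` the bond H7-O4 forms and the bond H7-C7 breaks. As drawn, from left to right, this step is a [1,5] sigmatropic shift of hydrogen from a methyl group, cis to the carbonyl group, to the oxygen of an enone or enal, giving a dienol.

Now read the structure with me, atom by atom. C7 is the methyl carbon, and it is bonded to the ring carbon C2. C2 is double-bonded to C6. That ring has six members, all carbon. Four of its members are methylene groups, drawn alike on both sides of the arrow, and you can leave them aside. C6 carries the carbonyl carbon C5, and C5 carries the oxygen O4. The other substituent on C5 is a pyridine ring, attached through the carbon opposite its nitrogen and also drawn alike on both sides.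

Now count along the chain C7, C2, C6, C5, O4: five heavy atoms, and H7 has to travel from one end of that chain to the other. Compare the two drawings and you see that the chain is rewritten as well. C7-C2 rises to a double bond and C6-C5 rises to a double bond, while C2-C6 drops to a single bond and C5-O4 drops to a single bond. On the right you have a dienol, with its hydroxyl group on C5. The moving atom is H7, so the two distances to watch are H7-C7 and H7-O4.

Two conventions, and then we walk along the path. Unless something else is named, an energy here is an electronic energy at B3LYP-D3(BJ)/def2-SVP in the gas phase and a barrier is counted from the minimum at the reactant end of the path. By bond order is meant the Wiberg bond order in the IAO basis.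

Take H7 and the two atoms on either side of it, C7 and O4. The point at 27% of the stretch of the path in which the bonds change has an electronic energy at B3LYP-D3(BJ)/def2-SVP in the gas phase of 19.4 kcal/mol above the minimum at the reactant end of the path, with 1.54 Å for H7-O4 (bond order 0.14), 1.14 Å for H7-C7 (0.76).

Where does the transition state for the passage of H7 lie? 44% of the stretch of the path in which the bonds change lies before the transition state. Judged by how far the bond changes have come at the transition state, 55% on average (under 40% early, over 60% late), the transition state is central; the per cent of the stretch says where it lies on the way, which is another measure.

How high is the transition state through which H7 passes? The climb comes out as a barrier of 28.0 kcal/mol above the minimum at the reactant end of the path, in electronic energy at B3LYP-D3(BJ)/def2-SVP in the gas phase. Beside it stands a barrier of 32.3 kcal/mol above the minimum at the reactant end of the path, in electronic energy at ωB97M-V/def2-TZVP//B3LYP-D3(BJ)/def2-SVP in the gas phase. Along the path the bonds change in one stage.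

Keep your eye on H7 once more, with O4 on one side of it and C7 on the other. The point at 96% of the stretch of the path in which the bonds change has an electronic energy at B3LYP-D3(BJ)/def2-SVP in the gas phase of 17.8 kcal/mol above the minimum at the reactant end of the path, with 0.98 Å for H7-O4 (bond order 0.76), 1.87 Å for H7-C7 (0.08). The point at 96% of that stretch is not the path's end: its energy stands 3.7 kcal/mol above the minimum at the product end of the path. The calculation gives a reaction energy that comes to 14.1 kcal/mol between the minima at the two ends of the path, in electronic energy at B3LYP-D3(BJ)/def2-SVP in the gas phase.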